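`C[Si](C)(C)O[C@H:2](C)[C:8](=O)[N:3]=[N+:7]=[N-:9]`

Looking at this acyl azide on our board, the forecaster thought of one coupled motion: the dinitrogen unit would leave N3 while C2 would migrate from C8 onto N3.

Let us draw what that thought starts from. The reactant is `C[Si](C)(C)O[C@H:2](C)[C:8](=O)[N:3]=[N+:7]=[N-:9]`. C2 carries a methyl group, a hydrogen and a siloxy group, and it is bonded to the carbonyl carbon C8, which holds the azide chain through N3. The product we are heading for is the isocyanate `C[C@H:2]([N:3]=[C:8]=O)O[Si](C)(C)C`, with N7 and N9 departing as dinitrogen. Anyone can read the bond changes off the drawing: C2-C8 breaks, N3-N7 breaks, C2-N3 forms, C8-N3 rises to a double bond, and N7-N9 rises to a triple bond.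

Now let us follow the forecaster's reasoning. The forecaster reasoned that electron deficiency should develop at the nitrogen as the dinitrogen goes, along with some positive character at C2. It expected the lone pairs of the oxygen on C2 to donate into that deficiency. The forecaster concluded that this carbon should migrate more readily than a plain methyl would. The forecaster judged that the barrier should therefore sit somewhat below that of simple alkyl cases. At the saddle point, N3-N7 was expected to be stretched past its double-bond length with the dinitrogen still attached. C2-C8 should be clearly breaking at that point. The forecaster concluded that with dinitrogen loss and migration each partly advanced, the transition state should be central on the path.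

Now we turn to the calculation, and we take the energy to begin with. What follows is electronic energy with zero-point energy at ωB97M-V/def2-TZVP on geometries from B3LYP-D3(BJ)/def2-SVP in the gas phase wherever nothing else is named, with each barrier counted from the minimum at the reactant end of the path. How high is the climb? For this step the calculation gives a barrier in electronic energy with zero-point energy above the minimum at the reactant end of the path at ωB97M-V/def2-TZVP//B3LYP-D3(BJ)/def2-SVP in the gas phase that comes to 24.0 kcal/mol. The blind forecast of 27.0 kcal/mol for the barrier in electronic energy with zero-point energy above the minimum at the reactant end of the path at ωB97M-V/def2-TZVP//B3LYP-D3(BJ)/def2-SVP in the gas phase was 3.0 kcal/mol too high. And where does the path end up? Next comes a reaction energy of -62.4 kcal/mol in electronic energy with zero-point energy between the minima at the two ends of the path at ωB97M-V/def2-TZVP//B3LYP-D3(BJ)/def2-SVP in the gas phase.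

Let us go back to the geometry and write the distances next to our drawing. Take the carbon-carbon bond that the migrating carbon must give up. We read C2-C8 at 1.53 Å at the reactant end of the path and C2-C8 at 1.63 Å at the transition state. The forecast of 1.95 Å for C2-C8 was 0.32 Å too long.

Then comes the nitrogen-nitrogen bond to the departing unit. The optimised structures have N3-N7 at 1.24 Å at the reactant end of the path and N3-N7 at 1.75 Å at the transition state. The forecast of 1.55 Å for N3-N7 was 0.20 Å too short.

That leaves the bond being made. The saddle point has C2-N3 at 2.26 Å, and the path ends with C2-N3 at 1.46 Å at the product end of the path.

What does the saddle point look like as a whole? For that question we want a measure beyond distances. By bond order is meant the Wiberg bond order in the IAO basis, by charge the IAO charge, at B3LYP-D3(BJ)/def2-SVP. The calculation has C2-C8 with a bond order of 0.74 at the transition state, N3-N7 with a bond order of 0.53 and C2-N3 with a bond order of 0.11. Beside these we write C8-N3 with a bond order of 1.49 and N7-N9 with a bond order of 2.84. We can put the same information on a common scale. N3-N7 has covered 63% of the way to its product bond order, while C2-C8 has covered 21% of the way to its product bond order. C2-N3 has covered 11% of the way to its product bond order. On average the three forming and breaking bonds stand at 32% of their change in bond order.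

The motion across the saddle point tells us something as well. The calculation finds a single imaginary frequency of 592i cm-1. Of the stretching of the three forming and breaking bonds in the imaginary mode, N3-N7 makes up 77%. Of the stretching of the three forming and breaking bonds in the imaginary mode, C2-N3 makes up 14%. Of the stretching of the three forming and breaking bonds in the imaginary mode, C2-C8 makes up 9%. We add a synchronicity of 0.51 at the transition state to the board. The blind forecast that the transition state would be central does not hold: the transition state is early.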